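`C=C[N:5]=[N+:9]=[N-:1].FC(F)[C:3]#[CH:8]>>C=C[n:5]1[n:9][n:1][cH:8][c:3]1C(F)F`

`C=CC[N:5]=[N+:9]=[N-:1].FC(F)[C:3]#[CH:8]>>C=CC[n:5]1[n:9][n:1][cH:8][c:3]1C(F)F`

As drawn, from left to right, either reaction is a 1,3-dipolar cycloaddition of an azide to an alkyne.

What stays the same in both reactions is the alkyne and the pair of new bonds. The alkyne is a terminal one: C8 carries a hydrogen and C3 carries a difluoromethyl group. In the vinyl member and in the allyl member alike, the other molecule is an organic azide, a chain of three nitrogens, N5, N9 and N1, with N9 in the centre bearing the formal positive charge and N1 at the end bearing the formal negative charge. Two bonds form, N5-C3 and N1-C8, and no bond breaks; C3-C8 drops from a triple to a double bond. The one group that is changed sits on N5, an atom that gains a bond. In the vinyl member that group is a vinyl group, its carbon-carbon double bond attached straight to N5. In the allyl member it is an allyl group, where a methylene carbon stands between N5 and the carbon-carbon double bond. Each product is a triazole, a five-membered ring of three nitrogens and two carbons. Round this ring, N5 is bonded to N9, N9 to N1, N1 to C8, C8 to C3 and C3 to N5. The difluoromethyl group stays on C3 and the vinyl or allyl group on N5, so these two groups stand on neighbouring ring atoms.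

All barriers here are electronic energies in the gas phase; either member's barrier starts from the separated molecules; a gap is called only where it is larger than 1.0 kcal/mol; each structure is the one optimised at B3LYP-D3(BJ)/def2-SVP, whatever the level of its energy.

For the vinyl member the barrier at M06-2X/def2-TZVP is 19.9 kcal/mol, for the allyl member it is 18.0 kcal/mol; the gap is 1.9 kcal/mol, and the lower barrier is the allyl member's.

At ωB97M-V/def2-TZVP one finds a barrier of 17.7 kcal/mol for the vinyl member and of 16.2 kcal/mol for the allyl member: the allyl member has the lower barrier, by 1.5 kcal/mol.

Set against M06-2X/def2-TZVP, ωB97M-V/def2-TZVP moves the vinyl member's barrier by -2.2 kcal/mol and the allyl member's by -1.8 kcal/mol; the allyl member's barrier less the vinyl member's makes a gap of -1.9 kcal/mol before the change and of -1.5 kcal/mol after, a move of 0.4 kcal/mol.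

Among 510 counted pairs that 385 reactions of the class form, a barrier's move has a median size of 2.6 kcal/mol, a gap's move one of 0.1 kcal/mol, and eight of ten gaps move by no more than 0.3 kcal/mol; 275 of the pairs have a gap that is called at M06-2X/def2-TZVP: at ωB97M-V/def2-TZVP the order is kept in 258 of these, turned round in none and too close to call in 17; the count takes in this pair too.

For a further pair of this class, what the gap is at M06-2X/def2-TZVP serves as the estimate at ωB97M-V/def2-TZVP, and eight of ten stay within 0.3 kcal/mol of that; a single barrier is another matter: its median move, 2.6 kcal/mol, is at least twice the gap's, 0.1 kcal/mol; what is counted is what the change of level does to a pair's gap, not the error of either level.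

For this pair the gap's move is 0.4 kcal/mol: beyond the 0.3 kcal/mol that covers eight cases of ten; the pair's order holds: the allyl member has the lower barrier at M06-2X/def2-TZVP and at ωB97M-V/def2-TZVP.

How often such an estimate holds was counted on some computed cases of the class; for further cases it may hold less often.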